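Student: What does it take to get across this reaction, `C[C@@H:5]1[C:2](=O)[CH:3]=[C:8]1c1ccco1>>C/[CH:5]=[C:8](\c1ccco1)[CH:3]=[C:2]=O`, and what happens to the bonds on the way?

Tutor: Let us begin with what the drawing shows on the left. The molecule holds a four-membered ring. Going round it, the ring atoms are C2, C3, C8 and C5. C2 is the carbonyl carbon, with its oxygen outside the ring. C3 carries one hydrogen and is double bonded to C8. C8 carries the furan ring, attached through a ring carbon next to the furan oxygen. C5 carries a methyl group and one hydrogen, and it is bonded to both C2 and C8.

Now the right side. C2 and C5 are no longer joined, so the ring is gone, and the bond that breaks is C2-C5. The methyl group and the hydrogen stay on C5, the furan ring stays on C8, and the hydrogen stays on C3. In the drawing, C2-C3 rises to a double bond, so C2 now has a double bond to C3 and a double bond to its oxygen. C8-C5 rises to a double bond. C3-C8 drops to a single bond.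

The step drawn here, read from left to right, is an electrocyclic ring opening of a cyclobutenone to a vinylketene.

Before we follow the path, note that energies are given in electronic energy at B3LYP-D3(BJ)/def2-SVP in the gas phase, unless something else is named, and a barrier is counted from the minimum at the reactant end of the path. Alongside that, charges are IAO charges and bond orders are Wiberg bond orders in the IAO basis. Along the path the bonds change in one stage.

Look at C2-C5 in the ring: at 3% of the stretch of the path in which the bonds change the electronic energy at B3LYP-D3(BJ)/def2-SVP in the gas phase is 10.6 kcal/mol above the minimum at the reactant end of the path, with C2-C5 at 1.66 Å (bond order 0.85).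

At what point of the stretch is C2-C5 half changed? C2-C5 is half changed at 50% of the stretch of the path in which the bonds change.

Where does the transition state lie? The transition state lies at 54% of that stretch.

How high is that saddle point? The calculation finds a barrier of 25.0 kcal/mol at B3LYP-D3(BJ)/def2-SVP in the gas phase, in electronic energy, above the minimum at the reactant end of the path. Beside it stands a barrier of 27.9 kcal/mol at ωB97M-V/def2-TZVP//B3LYP-D3(BJ)/def2-SVP in the gas phase, in electronic energy, above the minimum at the reactant end of the path.

And is the transition state early or late? Early or late is judged here by the bond order: the breaking bond has come 56% of its way at the transition state (early under 40%, late over 60%), which makes it central; the place on the way, in per cent of the stretch, is a second measure.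

Now return to C2-C5 once more: at 76% of the stretch of the path in which the bonds change the electronic energy at B3LYP-D3(BJ)/def2-SVP in the gas phase is 20.3 kcal/mol above the minimum at the reactant end of the path, with C2-C5 at 2.32 Å (bond order 0.19). At 76% of that stretch the path is not yet at its end: the energy there lies 18.0 kcal/mol above the minimum at the product end of the path. The step drawn here carries a reaction energy of 2.3 kcal/mol at B3LYP-D3(BJ)/def2-SVP in the gas phase, in electronic energy, between the minima at the two ends of the path.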